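In `C[C:4]([CH:3]=[CH2:5])=[CH2:6]` a methyl group sits on C4, and in `F[C:4]([CH:3]=[CH2:5])=[CH2:6]` a fluorine atom sits on the same carbon. C4 takes part in neither forming bond. It stands next to C6, one end of the diene, and C3 stands between C4 and the other end, C5. The partner in both members is `c1cc(C[CH:7]=[O:8])co1`, whose carbonyl atoms are C7 and O8. Two bonds form, C5-C7 and C6-O8, and they give `CC1=CC[C@H](Cc2ccoc2)OC1` and `FC1=CC[C@@H](Cc2ccoc2)OC1`.

What should the group on C4 do to the barrier? The forecaster reasoned that the barrier would be governed mainly by how well the diene could support positive charge on the C3-C4-C6 fragment. Methyl was thought to raise the occupied frontier level of the diene and to stabilise that charge with no inductive penalty. Fluorine should donate through its lone pairs. The forecaster expected its inductive pull to lower the whole pi system all the same, and it judged that the donation would offset this only in part. The forecaster concluded that the methyl member would have the lower barrier, and it guessed the size of the gap as well.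

Unless something else is named, an energy here is an electronic energy at ωB97M-V/def2-TZVP on geometries from B3LYP-D3(BJ)/def2-SVP in the gas phase and a barrier is counted from the separated molecules. The members are compared by their exo transition states, and the endo ones are left out. On the direction of the effect, the blind forecast that the methyl member would have the lower barrier holds: the barrier in electronic energy above the separated molecules at ωB97M-V/def2-TZVP//B3LYP-D3(BJ)/def2-SVP in the gas phase for the fluoro member, 28.7 kcal/mol, is higher than that for the methyl member, 26.9 kcal/mol. The blind forecast of 1.5 kcal/mol for the gap by which the methyl member would lie below the other, both barriers taken in electronic energy above the separated molecules at ωB97M-V/def2-TZVP//B3LYP-D3(BJ)/def2-SVP in the gas phase, came out 0.3 kcal/mol too small, which counts as a hit.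

With fluorine on C4, the barrier in electronic energy above the separated molecules at ωB97M-V/def2-TZVP//B3LYP-D3(BJ)/def2-SVP in the gas phase of the fluoro member lies 1.8 kcal/mol above that of the methyl member.

What happens at C6, the atom next to the varied group? The bond to ask about there is C6-O8. The bond orders are of Wiberg's kind, in the IAO basis, at B3LYP-D3(BJ)/def2-SVP. The two members are about the same in the C6-O8 distance, the share of its change in bond order that C5-C7 has made and the share of its change in bond order that C6-O8 has made, all at the transition state. The methyl member has lengths of 2.05 Å for C5-C7 and 2.06 Å for C6-O8 at the transition state of the methyl member. The fluoro member has lengths of 2.01 Å for C5-C7 and 2.05 Å for C6-O8 at the transition state of the fluoro member.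

What about the other new bond, at the diene end beyond C3? C5-C7 at the transition state of the methyl member, 2.05 Å, is longer than that bond at the transition state of the fluoro member, 2.01 Å.

Where does each saddle point stand on the path? On that question, the transition state is central in both members.

Where does the step end? The reaction energy in electronic energy between the separate, relaxed molecules of the two sides at ωB97M-V/def2-TZVP//B3LYP-D3(BJ)/def2-SVP in the gas phase for the methyl member, -28.2 kcal/mol, is lower than that for the fluoro member, -26.3 kcal/mol.

A second pair of barriers remains: the barrier in electronic energy above the separated molecules at B3LYP-D3(BJ)/def2-SVP in the gas phase for the fluoro member, 23.1 kcal/mol, is higher than that for the methyl member, 21.0 kcal/mol.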